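Student: What goes on in `C[C@@H:3]1[O:1][CH:8]=[C:6]1C(F)F>>C/[CH:3]=[C:6](\C(F)F)[CH:8]=[O:1]`, bond by bond?

Tutor: How far along is the O1-C3 bond at the top of this step? Let us read the drawing before we touch any number. The reactant is a four-membered ring of O1, C3, C6 and C8. C3 carries a methyl group and a hydrogen, C6 carries the difluoromethyl group, and C8 carries a hydrogen. C8 and C6 share the double bond of the ring, and O1 links C8 to C3.

As drawn, from left to right, this step is a four-electron ring opening of a 2H-oxete.

In the product the ring is gone. We have an open chain in which C8 is the carbon of an aldehyde group and C6 is doubly bonded to C3. So O1-C3 breaks, O1-C8 rises to a double bond, C6-C3 rises to a double bond, and C8-C6 drops to a single bond. Both substituted ring carbons are reacting atoms: the methyl group stands on C3 and the difluoromethyl group on C6.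

That leaves several open questions. How long is O1-C3 at the transition state? Where do the other three bonds stand at that point? Does charge gather on O1 as its bond to C3 parts? How high is the climb, and where does the step end?

Take the breaking bond. The optimised structures have O1-C3 measuring 1.49 Å at the reactant end of the path and O1-C3 measuring 2.02 Å at the transition state. To follow the changes in bonding, note that charges are IAO charges and bond orders are Wiberg bond orders in the IAO basis, at B3LYP-D3(BJ)/def2-SVP. The saddle point shows O1-C3 with a bond order of 0.49 at the transition state, and O1-C3 has covered 49% of the way to its product bond order. The other three bonds of the ring stand at O1-C8 with a bond order of 1.42, C6-C3 with a bond order of 1.20 and C8-C6 with a bond order of 1.45. As for the place of this structure between the two ends, this is a central transition state, and the path runs in one stage.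

Now look at the two atoms of the breaking bond. Oxygen carries -0.36 e on O1 at the reactant end of the path and -0.42 e on O1 at the transition state. Its partner carries 0.12 e on C3 at the reactant end of the path and 0.13 e on C3 at the transition state.

That brings us to the energy. Energies are given in electronic energy at ωB97M-V/def2-TZVP//B3LYP-D3(BJ)/def2-SVP in the gas phase, unless something else is named, and a barrier is counted from the minimum at the reactant end of the path. The climb comes out as a 25.2 kcal/mol barrier in electronic energy above the minimum at the reactant end of the path at ωB97M-V/def2-TZVP//B3LYP-D3(BJ)/def2-SVP in the gas phase. For the whole step, the calculation has a reaction energy in electronic energy between the minima at the two ends of the path at ωB97M-V/def2-TZVP//B3LYP-D3(BJ)/def2-SVP in the gas phase that comes to -20.5 kcal/mol.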